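`CCC[C:6]1=[C:9](C(F)(F)F)[C@H:2]2CC[C@@H:8]1[C:3]2=[O:1]>>CCC[C:6]1=[CH:8]CC[CH:2]=[C:9]1C(F)(F)F.[C-:3]#[O+:1]`

`CC(C)O[C:6]1=[C:9](C(F)(F)F)[C@H:2]2CC[C@@H:8]1[C:3]2=[O:1]>>CC(C)O[C:6]1=[CH:8]CC[CH:2]=[C:9]1C(F)(F)F.[C-:3]#[O+:1]`

Each of the two reactions drawn here, read from left to right, is a cheletropic loss of carbon monoxide from a cyclic ketone to a diene.

The propyl member and the isopropoxy member differ at one place, the group on C6: a propyl chain bound through carbon in the propyl member, an isopropoxy group bound through its oxygen in the isopropoxy member. The two drawings are otherwise identical. Each reactant is a six-membered carbon ring spanned by a one-carbon bridge, and that bridge is a ketone carbonyl. The carbonyl carbon C3 carries O1 and links the bridgehead carbons C2 and C8. From C2 to C8 the ring runs one way through C9 and C6, joined by a double bond, and the other way through two methylene groups. C9 carries a trifluoromethyl group.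

In both reactions C2-C3 and C8-C3 break and no bond forms. C3 leaves with O1 as carbon monoxide. In the ring, C2-C9 rises to a double bond, C6-C8 rises to a double bond, and C9-C6 drops to a single bond; in the departing bridge, C3-O1 rises to a triple bond. The changed group stands on C6, an atom that keeps its three neighbours and is an end of neither breaking bond. C6 is directly bonded to C8, a bridgehead at one end of a breaking bond. Beside carbon monoxide, each member gives a six-membered ring diene, with the trifluoromethyl group and the changed group on the two inner diene carbons, C9 and C6.

Every barrier below is an electronic energy at B3LYP-D3(BJ)/def2-SVP; the geometries come from the gas phase for both media; for either member a barrier is the height above the reactant at its lowest located minimum; which barrier is the lower is said only for gaps over 1.0 kcal/mol. The barriers in the gas phase are 35.7 kcal/mol for the propyl member and 35.0 kcal/mol for the isopropoxy member; with 0.7 kcal/mol between the two, the barriers are too close to call. In a conductor-like polarizable continuum model of acetonitrile the calculation gives 37.5 kcal/mol for the propyl member and 35.3 kcal/mol for the isopropoxy member; the isopropoxy member's is the lower by 2.2 kcal/mol. With the change of medium the propyl member's barrier moves by +1.8 kcal/mol and the isopropoxy member's by +0.3 kcal/mol; the gap between the two, counted as the isopropoxy member's barrier less the propyl member's, changes from -0.7 kcal/mol to -2.2 kcal/mol, by 1.5 kcal/mol. For the 320 pairs counted in this class, which 264 reactions make up, by size, the median move is 2.0 kcal/mol for a barrier and 0.3 kcal/mol for a gap, and eight gaps of ten move by 0.6 kcal/mol or less; among the 131 pairs with a called gap in the gas phase the order is the same in the conductor-like model of acetonitrile for 116, the other way round for none and too close to call for 15; this pair is one of those counted. If a further pair of this class is in question, the gap in the gas phase carries over to the conductor-like model of acetonitrile as it is, within 0.6 kcal/mol in eight cases of ten; a single barrier is another matter: its median move, 2.0 kcal/mol, is at least twice the gap's, 0.3 kcal/mol; the 0.6 kcal/mol comes from the spread of the gaps' moves and says nothing of the error of the continuum model. For this pair the gap's move is 1.5 kcal/mol: beyond the 0.6 kcal/mol that covers eight cases of ten; and an order that cannot be called in the gas phase is called in the conductor-like model of acetonitrile: the lower barrier is the isopropoxy member's.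

How often such an estimate holds was counted on some computed cases of the class; for further cases it may hold less often.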